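The bonds to be made and broken stand in the reaction as drawn, `CC(=O)[C@H:2]1[C:7](=O)[O:1][C:5]1=C(C)C>>CC(=O)[CH:2]=[C:7]=O.CC(C)=[C:5]=[O:1]`: C2-C5 and C7-O1 break, and no new pair of atoms is joined. The step drawn here, read from left to right, is a [2+2] cycloreversion of a 4-alkylidene beta-lactone to two ketenes. The reactant is a lactone whose four-membered ring holds three carbon atoms and one oxygen atom. Within that ring, C5 is joined to C2 and to O1, and C7 is joined to C2 and to O1, the ring oxygen of the ester. C7 bears the carbonyl oxygen of the lactone. C5 bears an exocyclic double bond to a carbon with two methyl groups. C2 bears one hydrogen and an acetyl group, and it is a stereocentre as drawn. The product side holds two molecules, and the ring atoms divide between them: C2 and C7 stand in the ketene `CC(=O)[CH:2]=[C:7]=O`, with the acetyl group on C2, while C5 and O1 stand in the ketene `CC(C)=[C:5]=[O:1]`, with both methyl groups on the carbon double-bonded to C5. In the first of these, C2-C7 rises to a double bond, and C2 is a stereocentre no longer. In the second, O1-C5 rises to a double bond, and O1 is now a carbonyl oxygen. C7 and C5 each have two double bonds on the product side: C7 to C2 and to its oxygen, C5 to O1 and to the carbon with the methyl groups. Throughout this class one molecule becomes two; a single level serves throughout, B3LYP-D3(BJ)/def2-SVP in the gas phase, for geometries and harmonic frequencies too; each reaction energy is the difference between the separate, relaxed molecules of the two sides: what the product side has, less what the reactant side has; 298.15 K, every species an ideal gas at 1 atm. The electronic reaction energy of this step, 25.6 kcal/mol, becomes 8.7 kcal/mol in free energy: the correction amounts to -16.9 kcal/mol. The entropy term alone comes to -14.2 kcal/mol: two molecules move and turn freely where one did, and what was vibration is now free motion; beside the entropy term stands -2.7 kcal/mol of zero-point energy and thermal enthalpy. Class aside, over 8,144 computed steps in which one molecule becomes two, none larger than 24 non-hydrogen atoms, -15.1 kcal/mol is the median correction, and from -17.1 kcal/mol to -13.3 kcal/mol lie four in five; so a step of no known class is estimated by its electronic reaction energy less 15.1 kcal/mol, with 2.0 kcal/mol as the margin. That margin comes from the steps counted, most of which lose a small molecule, and does not hold for every class: many steps that split a molecule take off about 18 kcal/mol. In this class by itself 54 steps are counted: a median correction of -17.2 kcal/mol, with four in five from -17.7 kcal/mol to -16.9 kcal/mol; this step lies at the upper end of that range. The finer rule puts the reaction energy in free energy of a further step of the class at its electronic reaction energy less 17.2 kcal/mol, margin 0.5 kcal/mol (how far that range reaches from its median); a margin here is on the correction alone, not on the reaction energy's own accuracy. This step by the coarser rule: 10.5 kcal/mol, against 8.7 kcal/mol from the calculation, a gap of 1.8 kcal/mol, inside that rule's margin of 2.0 kcal/mol. With the class's median instead, 25.6 kcal/mol less 17.2 kcal/mol makes 8.4 kcal/mol, 0.3 kcal/mol away from the computed 8.7 kcal/mol, inside the class's margin of 0.5 kcal/mol; on this step the class's rule is the closer of the two.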